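The question: for the step `O=[C:7]1[C@@H:6]2[C@H](c3ccncc3)C[C@@H:8]([CH:1]=[CH:4]2)[O:3]1>>O=[C:7]=[O:3].c1cc([C@@H]2C[CH:8]=[CH:1][CH:4]=[CH:6]2)ccn1`, how high is the barrier, how long are the two breaking bonds at the transition state, and where does that transition state lie between reactant and product?

The forecaster thought that the bridge made of C7 and O3 would leave as carbon dioxide and that the remaining carbons would become a cyclohexadiene ring.

The step drawn here, read from left to right, is a retro-Diels-Alder loss of carbon dioxide from the bicyclic adduct of a 2-pyrone and an alkene.

The drawing of `O=[C:7]1[O:3][C@@H:8]2[CH:1]=[CH:4][C@H:6]1[C@H](c1ccncc1)C2` shows C7 carrying the carbonyl oxygen and joined to C6 and O3, O3 joined to C8, and the double bond C4-C1 linking C6 to C8. The pyridyl group stands on the carbon next to C6. From the drawn structures, C6-C7 and C8-O3 break, C6-C4 and C1-C8 rise to double bonds, C4-C1 drops to a single bond, and O3-C7 rises to a double bond.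

The forecaster reasoned that two sigma bonds would have to loosen before much of the new conjugation appeared, and that this loosening would set the height of the barrier. It judged that the pyridyl group would change the barrier only slightly. It argued that C6-C7 would be the weaker and less polar bond, and that allylic character developing at C6 should help it break; it expected this bond to be the more stretched of the two. It reasoned that C8-O3 would be stronger and more polarised, and that O3 would keep its hold on C8 for longer. The forecaster pictured both bonds stretched but unsevered and the diene only partly formed, so it concluded that the transition state would lie centrally between reactant and product.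

Now the calculation. Barriers are counted from the reactant at its lowest located minimum; unless something else is named they are given in free energy (low modes after Grimme, 1 M), in the gas phase, at ωB97M-V/def2-TZVP//B3LYP-D3(BJ)/def2-SVP. The optimised transition state is a saddle point with a single imaginary frequency of 504i cm-1. For the whole step the calculation gives a reaction energy in free energy (low modes after Grimme, 1 M) between the separate, relaxed molecules of the two sides at ωB97M-V/def2-TZVP//B3LYP-D3(BJ)/def2-SVP in the gas phase that comes to -15.7 kcal/mol. The climb to the saddle point is computed as a barrier in free energy (low modes after Grimme, 1 M) above the reactant at its lowest located minimum at ωB97M-V/def2-TZVP//B3LYP-D3(BJ)/def2-SVP in the gas phase that comes to 36.2 kcal/mol. The blind forecast of 31.0 kcal/mol for the barrier in free energy (low modes after Grimme, 1 M) above the reactant at its lowest located minimum at ωB97M-V/def2-TZVP//B3LYP-D3(BJ)/def2-SVP in the gas phase was 5.2 kcal/mol too low.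

Next comes the bond between the ring and the carbonyl carbon. The optimised structures have C6-C7 at 1.53 Å at the reactant end of the path and C6-C7 at 1.79 Å at the transition state. The forecast of 2.25 Å for C6-C7 was 0.46 Å too long.

The carbon-oxygen bond comes next. The path carries this bond from C8-O3 at 1.45 Å at the reactant end of the path to C8-O3 at 2.21 Å at the transition state. The forecast of 2.05 Å for C8-O3 was 0.16 Å too short.

How far have the bonds come at the saddle point? The bond orders are of Wiberg's kind, in the IAO basis and the charges are IAO charges, at B3LYP-D3(BJ)/def2-SVP. The bond order of C6-C7 at the transition state, 0.60, is larger than that of C8-O3, 0.26. Around the ring the structure has a C6-C4 bond order of 1.26 at the transition state, a C1-C8 bond order of 1.44 and a C4-C1 bond order of 1.45. In the departing unit stands an O3-C7 bond order of 1.53. The oxygen end of C8-O3 goes from -0.34 e on O3 at the reactant end of the path to -0.44 e on O3 at the transition state. The carbon end goes from 0.08 e on C8 at the reactant end of the path to 0.06 e on C8 at the transition state. Of the stretching of the two breaking bonds in the imaginary mode, C6-C7 makes up 62%. Along the path the bonds change in one stage, and along the path C8-O3 changes before C6-C7. C6-C7 stands at 36% of its change in bond order at the transition state, while C8-O3 stands at 72% of its change in bond order. The forecast that C6-C7 would be the more stretched bond, with O3 keeping its hold on C8 for longer, is not borne out. On average the two breaking bonds stand at 54% of their change in bond order. As to where the saddle point lies, the blind forecast that the transition state would be central holds: the saddle point is central.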